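`F[C@@H:1]1[CH2:11][C@H:7]2[CH:5]=[CH:6][C@@H:10]1[CH:8]=[CH:3]2`

Start with what hangs on the skeleton. The only group on this molecule besides hydrogen is a fluorine, and it sits on C1. C1 belongs to the saturated two-carbon bridge C1-C11, whose other carbon, C11, is a plain methylene. C1 is bonded to the bridgehead C10, and C11 is bonded to the other bridgehead, C7. Each bridgehead carries one hydrogen and holds the ends of two alkene bridges: C7 is joined to C5 and C3, C10 to C6 and C8, and the double bonds lie between C5 and C6 and between C8 and C3. Neither alkene bridge carries a substituent. Any two of the three bridges make a six-membered ring. The fluorine therefore sits on an atom of C10-C1, while the atoms of C7-C11 carry only hydrogen and carbon.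

The step as drawn runs `F[C@@H:1]1[CH2:11][C@H:7]2[CH:5]=[CH:6][C@@H:10]1[CH:8]=[CH:3]2>>F[CH:1]=[CH2:11].[cH:7]1[cH:5][cH:6][cH:10][cH:8][cH:3]1`.

The step drawn here, read from left to right, is a retro-Diels-Alder loss of an alkene from a bicyclooctadiene to an arene.

Reading the two sides against each other, C7-C11 and C10-C1 break. C1-C11 rises to a double bond and leaves as fluoroethylene, `C=CF`. The six carbons left behind end up as benzene, `c1ccccc1`. What I want to know from a structure like this is how the two bonds go, how high the climb is, and where along the way its top lies.

Before any number, here is what a forecaster expected from these structures alone. The forecaster reasoned that the pull toward a benzene ring should be strong. That pull should keep the transition state from being pushed toward the products, and the two breaking bonds should need only moderate stretching. The forecaster concluded that the transition state would be central. It also expected a single stage with no intermediate. On height, the bond breaking should be paid for continuously by the growing stabilisation of the ring, and that should keep the barrier clearly under a simple carbon-carbon homolysis. The fluorine on C1 should take a little more off, since a carbon with partial radical or cationic character would be helped by it. The forecaster inferred its figure for the barrier from these points. The forecaster thought that the polar carbon-fluorine bond would weaken C10-C1 slightly relative to C7-C11. C10-C1 should then be the longer bond at the transition state and should change earlier, and C7-C11 should come next within the same stage.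

Now for the calculation. For the numbers that come, unless something else is named, an energy here is an electronic energy at B3LYP-D3(BJ)/def2-SVP in the gas phase, and a barrier is counted from the minimum at the reactant end of the path. By bond order is meant the Wiberg bond order in the IAO basis, by charge the IAO charge.

The thing to watch is the pair of bonds that hold the fluorine-bearing bridge on the ring. At 27% of the stretch of the path in which the bonds change the electronic energy at B3LYP-D3(BJ)/def2-SVP in the gas phase is 24.8 kcal/mol above the minimum at the reactant end of the path, with C7-C11 at 1.90 Å (bond order 0.74), C10-C1 at 1.93 Å (0.69).

How high does the climb go, and where is its top? The transition state lies at 46% of the stretch of the path in which the bonds change. The calculation puts the climb at a barrier of 31.6 kcal/mol in electronic energy above the minimum at the reactant end of the path at B3LYP-D3(BJ)/def2-SVP in the gas phase. Next to it stands a barrier of 39.0 kcal/mol in electronic energy above the minimum at the reactant end of the path at ωB97M-V/def2-TZVP//B3LYP-D3(BJ)/def2-SVP in the gas phase. On the height of the climb, the blind forecast of 33.0 kcal/mol for the barrier in electronic energy above the minimum at the reactant end of the path at B3LYP-D3(BJ)/def2-SVP in the gas phase was 1.4 kcal/mol too high, which counts as a hit. The blind forecast that the transition state would be central holds: judged by how far the bond changes have come, the transition state is central.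

Do the two bonds to the bridge go one after the other, or in one move? C10-C1 reaches half of its change at 44% of the stretch of the path in which the bonds change, and C7-C11 reaches half of its change at 47% of that stretch. At the transition state, C10-C1 and C7-C11 are about equally far along. As to the sequence, the blind forecast that C10-C1 would change before C7-C11 along the path does not hold: along the path C10-C1 and C7-C11 change together. Turning to the shape of the whole path, the forecast that the path would run in one stage holds: the path has a single stage.

The same pair of bonds is worth one more look, near the far edge of the stretch. At 99% of the stretch of the path in which the bonds change the electronic energy at B3LYP-D3(BJ)/def2-SVP in the gas phase is 8.8 kcal/mol above the minimum at the reactant end of the path, with C7-C11 at 2.57 Å (bond order 0.05), C10-C1 at 2.60 Å (0.05). At 99% of that stretch the path is not yet at its end: the energy there lies 15.7 kcal/mol above the minimum at the product end of the path. The step as a whole has a reaction energy in electronic energy between the minima at the two ends of the path at B3LYP-D3(BJ)/def2-SVP in the gas phase that comes to -6.9 kcal/mol.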